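The forecaster could see two drawn structures and the list of bonds that change, and nothing else: no geometry, no energy, no bond order. The reactant is `C=[C:4](O/[C:9](C)=[CH:1]/N)[NH2:7]` and the product is `C=[C:4]1O[C@:9]1(C)[CH:1](N)[NH2:7]`.

What do the drawings say? In the reactant C4 carries a terminal methylene group, the ether oxygen and the amino nitrogen N7. The same oxygen is bonded to C9, which bears a methyl group and is doubly bonded to C1, and C1 carries a second amino group. In the product N7 stands on C1, and C4, C9 and the oxygen make up a three-membered ring. The amino group is handed over: C4-N7 breaks and N7-C1 forms. The ring is made when C4-C9 forms. C9-C1 drops to a single bond. At the saddle point the reacting atoms C4, C9, C1 and N7 form a ring of four atoms.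

How would the climb look from the drawings alone? The forecaster reasoned that the small ring and the carbon with two amino groups should make the product costly in energy. From this it inferred that the transition state would be late. The forecaster argued that a four-centred array bridged by the oxygen would allow only poor overlap for the migrating nitrogen. It thought that the push of the amino groups could not make up for cutting a carbon-nitrogen bond while the ring is built, so the barrier was expected to be very high. The forecaster pictured the new carbon-carbon contact as fairly short at the saddle point. The new bond to nitrogen was expected to be somewhat longer, since the forecaster thought the nitrogen would arrive across the longer diagonal.

How close are C4 and C9 at the saddle point? The optimised structure has C4-C9 measuring 1.78 Å at the transition state. On this distance, the forecast of 1.95 Å for C4-C9 was 0.17 Å too long.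

Where is the nitrogen on its way between its two carbons? The same geometry shows N7-C1 measuring 1.60 Å. The forecast of 2.05 Å for N7-C1 was 0.45 Å too long. The bond that N7 gives up can be set beside it: N7-C1 at the transition state, 1.60 Å, and C4-N7, 1.58 Å, are about the same.

How much of each change is done at that point? A convention comes in here: the charges are IAO charges and the bond orders are of Wiberg's kind, in the IAO basis, at B3LYP-D3(BJ)/def2-SVP. By that count N7-C1 has made 76% of its change in bond order at the transition state, while C4-C9 has made 47% of its change in bond order. For the bond to be given up, C4-N7 has made 34% of its change in bond order. Over all of them, the three forming and breaking bonds have made 53% of their change in bond order on average. As to the place of the saddle point on the path, the blind forecast that the transition state would be late does not hold: the saddle point is central.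

How high is the climb? For the energy, what follows is electronic energy at ωB97M-V/def2-TZVP on geometries from B3LYP-D3(BJ)/def2-SVP in the gas phase wherever nothing else is named, with each barrier counted from the minimum at the reactant end of the path. The calculation finds a barrier of 74.2 kcal/mol in electronic energy above the minimum at the reactant end of the path at ωB97M-V/def2-TZVP//B3LYP-D3(BJ)/def2-SVP in the gas phase. Against that figure, the blind forecast of 58.0 kcal/mol for the barrier in electronic energy above the minimum at the reactant end of the path at ωB97M-V/def2-TZVP//B3LYP-D3(BJ)/def2-SVP in the gas phase was 16.2 kcal/mol too low.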